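As drawn, `C/[CH:5]=[N+:9]1/CCC(=O)[N-:6]1.C1C[C:1](=[O:4])C1>>C[C@H:5]1[N:9]2CCC(=O)[N:6]2[C:1]2(CCC2)[O:4]1` sets a methyl group and one hydrogen on C5, which is double-bonded to the positively charged N9. N9 is bonded directly to the negatively charged N6, and N6 carries a carbonyl group on its other side. Two methylene groups link that carbonyl group back to N9, and the five atoms make up a five-membered ring. In the second molecule, C1 is the carbonyl carbon, double-bonded to O4, with a methylene group on either side. This ketone has a ring of four members.

The step drawn here, read from left to right, is a 1,3-dipolar cycloaddition of an azomethine imine to a carbonyl group.

Reading the two sides against each other, two bonds form: C5-O4 and N6-C1. C5-N9 drops to a single bond, and O4-C1 drops to a single bond. C1 ends up in both its old ring and the new one, and C5 is drawn with a defined configuration in the product.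

What, then, is the barrier of this step? One saddle point can be quoted as several correct numbers. How high does it lie above the two separated molecules? How far does that height move when the energy method changes on the same geometries? And what happens to that height when a solvent is brought in?

What follows is electronic energy at ωB97M-V/def2-TZVP on geometries from B3LYP-D3(BJ)/def2-SVP in the gas phase, with each barrier counted from the separated molecules, wherever nothing else is named. In the calculation, the step has a barrier of 7.1 kcal/mol at ωB97M-V/def2-TZVP//B3LYP-D3(BJ)/def2-SVP in the gas phase, in electronic energy, above the separated molecules.

The geometries can stay as they are while the energy method changes. One set of structures, the saddle point and the minima on both sides as optimised at B3LYP-D3(BJ)/def2-SVP, gives a barrier in electronic energy above the separated molecules in the gas phase of 5.2 kcal/mol at B3LYP-D3(BJ)/def2-SVP, 14.5 kcal/mol at B3LYP/6-31G(d), 3.9 kcal/mol at M06-2X/6-31G(d) and 7.1 kcal/mol at ωB97M-V/def2-TZVP. Taken one at a time, with B3LYP-D3(BJ)/def2-SVP as the reference, B3LYP/6-31G(d)//B3LYP-D3(BJ)/def2-SVP gives a barrier, counted from the separated molecules, that is 9.3 kcal/mol higher, in electronic energy in the gas phase. In the same way, with B3LYP-D3(BJ)/def2-SVP as the reference, M06-2X/6-31G(d)//B3LYP-D3(BJ)/def2-SVP gives a barrier, counted from the separated molecules, that is 1.3 kcal/mol lower, in electronic energy in the gas phase.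

The last variation concerns the surrounding continuum, and two solvents appear, each in two models. For the first solvent, the barrier, counted from the separated molecules, rises by 7.8 kcal/mol on the way from the gas phase into a conductor-like polarizable continuum model of acetonitrile, at B3LYP-D3(BJ)/def2-SVP, in electronic energy, and the barrier, counted from the separated molecules, rises by 7.9 kcal/mol on the way from the gas phase into the SMD (solvation model based on density) continuum model of acetonitrile, at B3LYP-D3(BJ)/def2-SVP, in electronic energy. For the second, the barrier, counted from the separated molecules, rises by 4.0 kcal/mol on the way from the gas phase into a conductor-like polarizable continuum model of toluene, at B3LYP-D3(BJ)/def2-SVP, in electronic energy, and the barrier, counted from the separated molecules, rises by 4.7 kcal/mol on the way from the gas phase into the SMD (solvation model based on density) continuum model of toluene, at B3LYP-D3(BJ)/def2-SVP, in electronic energy.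

What remains is where the step leads, once the new ring stands. The step has a -8.0 kcal/mol reaction energy at B3LYP-D3(BJ)/def2-SVP in the gas phase, in electronic energy, between the minima at the two ends of the path. It has a -12.7 kcal/mol reaction energy at ωB97M-V/def2-TZVP//B3LYP-D3(BJ)/def2-SVP in the gas phase, in electronic energy, between the minima at the two ends of the path.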